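In the nitrile imine `CC[C:5]#[N+:8][N-:2]C` an ethyl group sits on C5 and a methyl group on N2, while N8, the atom between them, bears no substituent. The drawing places a formal positive charge on N8 and a formal negative charge on N2, and C5 is joined to N8 by a triple bond. In the aldehyde `c1coc([CH:4]=[O:3])n1` the carbonyl carbon C4 carries one hydrogen and an oxazole ring, and O3 is bonded to C4 alone. The oxazole is attached through the ring carbon that stands between the ring oxygen and the ring nitrogen. The two molecules meet in the step `CC[C:5]#[N+:8][N-:2]C.c1coc([CH:4]=[O:3])n1>>CC[C:5]1=[N:8][N:2](C)[C@@H:4](c2ncco2)[O:3]1`. As drawn, from left to right, this step is a 1,3-dipolar cycloaddition of a nitrile imine to a carbonyl group.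

Two bonds form, and each joins an end of the three-atom chain C5, N8, N2 to an end of the carbonyl group. C5-O3 forms between the carbon that bears the ethyl group and the carbonyl oxygen. N2-C4 forms between the nitrogen that bears the methyl group and the carbonyl carbon. Of the bonds already present, O3-C4 drops to a single bond, and C5-N8 drops from the triple bond of the reactant to a double bond. N8 and N2 stay joined, by a single line on both sides of the arrow, and the formal charges of the reactant are absent from the drawn product.

The product is `CC[C:5]1=[N:8][N:2](C)[C@@H:4](c2ncco2)[O:3]1`. Its ring runs from C5 through N8, N2, C4 and O3 and back to C5. In it C5 still bears the ethyl group and N2 still bears the methyl group. C4 now has four different neighbours, namely hydrogen, the oxazole ring, O3 and N2, and it is drawn with one configuration. The oxazole ring keeps all its bonds as drawn, and so do the ethyl and methyl groups. At the saddle point the reacting atoms form a ring of five atoms: C5, O3, C4, N2 and N8.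

How far a bond has come means the share that it has made of its change in Wiberg bond order between the path's two ends; energies are electronic, at B3LYP-D3(BJ)/def2-SVP, in the gas phase, counted from the complex of the two partners. The step has a barrier of 5.7 kcal/mol and a reaction energy of -43.3 kcal/mol. The saddle point has C5-O3 at 2.17 Å (bond order 0.20) and N2-C4 at 2.14 Å (bond order 0.32). 26%: so far, on the mean, the two forming bonds have come at the saddle point; over 54 steps of the class, computed alike, the median is 26%, and the middle eight tenths run from 25% to 29%: this step lies at that median. Cut in two at their median reaction energy, -42.9 kcal/mol, these steps stand so: the more downhill half has its saddle points at a median of 26%, the other half at 27%: within a point of each other: in this class the two halves do not part; this step is of the more downhill half. Three classes computed alike, in the order of their median reaction energies, each with that median and with the median of how far the bonds have come at its saddle points: this step's class, 54 steps: -42.9 kcal/mol, 26%; an uncatalysed four-centre hydrosilylation of an imine, 44 steps: -28.9 kcal/mol, 46%; a retro-Diels-Alder loss of carbon dioxide from the bicyclic adduct of a 2-pyrone and an alkene, 59 steps: -8.5 kcal/mol, 54%. On a next step of this step's class allow for 3 points to either side of the class's median: eight of ten or more of its steps lie within that. For steps much like this one the more reliable ωB97M-V/def2-TZVP puts the reaction energy about 11 kcal/mol lower than B3LYP-D3(BJ)/def2-SVP does, which would make it about -54 kcal/mol for this step. At ωB97M-V/def2-TZVP the median reaction energy for this step's class would be about -51 kcal/mol in place of -42.9 kcal/mol.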